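`Br[c:6]1o[cH:4][cH:5][cH:2]1.C[N:8]=[O:3]`

Two bonds have to be made in this step: C4-N8 forms and C6-O3 forms. No bond of the drawn structures is broken outright. The partners are the bromofuran `Br[c:6]1o[cH:4][cH:5][cH:2]1` and the nitroso compound `C[N:8]=[O:3]`, and the whole change reads `Br[c:6]1o[cH:4][cH:5][cH:2]1.C[N:8]=[O:3]>>C[N:8]1[C@@H:4]2O[C@@:6](Br)([CH:2]=[CH:5]2)[O:3]1`. In the furan ring, C6 carries the bromine atom and C4 carries a hydrogen atom; both are joined to the ring oxygen, and the chain of carbon atoms between them runs C4, C5, C2, C6. The nitroso compound offers its nitrogen atom N8, which bears the methyl group, and its oxygen atom O3. As N8 binds to C4 and O3 binds to C6, the drawn double bonds are redistributed. C4-C5 drops to a single bond, and C2-C6 drops to a single bond. C5-C2 rises to a double bond. N8-O3 drops to a single bond. The product `C[N:8]1[O:3][C@:6]2(Br)[CH:2]=[CH:5][C@H:4]1O2` is bicyclic, with the former furan oxygen as a bridge between C4 and C6. At the saddle point the reacting atoms C4, C5, C2, C6, O3 and N8 form a ring of six atoms, and the approach is endo.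

The saddle point and the minima on both sides were optimised at B3LYP-D3(BJ)/def2-SVP, and every other level enters as a single point on those structures. How high is the barrier at the geometry's own level, and what does each of the other levels give for it and for the reaction energy? On the convention, what follows is electronic energy at B3LYP-D3(BJ)/def2-SVP in the gas phase wherever nothing else is named, with each barrier counted from the separated molecules. The optimisation level yields a barrier in electronic energy above the separated molecules at B3LYP-D3(BJ)/def2-SVP in the gas phase that comes to 13.8 kcal/mol. The product side then shows a reaction energy of -4.2 kcal/mol in electronic energy between the separate, relaxed molecules of the two sides at B3LYP-D3(BJ)/def2-SVP in the gas phase.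

The same functional is next taken with the triple-zeta basis set, where the calculation finds a barrier in electronic energy above the separated molecules at B3LYP-D3(BJ)/def2-TZVP//B3LYP-D3(BJ)/def2-SVP in the gas phase that comes to 17.2 kcal/mol. As for the shift, set against B3LYP-D3(BJ)/def2-SVP, B3LYP-D3(BJ)/def2-TZVP//B3LYP-D3(BJ)/def2-SVP raises the barrier, counted from the separated molecules, by 3.4 kcal/mol, both in electronic energy in the gas phase. Alongside it stands a reaction energy of -0.3 kcal/mol in electronic energy between the separate, relaxed molecules of the two sides at B3LYP-D3(BJ)/def2-TZVP//B3LYP-D3(BJ)/def2-SVP in the gas phase.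

The second functional comes in two basis sets as well. The single point with the split-valence basis set has a barrier in electronic energy above the separated molecules at PBE0-D3(BJ)/def2-SVP//B3LYP-D3(BJ)/def2-SVP in the gas phase that comes to 10.5 kcal/mol. Here, set against B3LYP-D3(BJ)/def2-SVP, PBE0-D3(BJ)/def2-SVP//B3LYP-D3(BJ)/def2-SVP lowers the barrier, counted from the separated molecules, by 3.3 kcal/mol, both in electronic energy in the gas phase. The accompanying quantity is a reaction energy of -10.5 kcal/mol in electronic energy between the separate, relaxed molecules of the two sides at PBE0-D3(BJ)/def2-SVP//B3LYP-D3(BJ)/def2-SVP in the gas phase. The triple-zeta single point returns a barrier in electronic energy above the separated molecules at PBE0-D3(BJ)/def2-TZVP//B3LYP-D3(BJ)/def2-SVP in the gas phase that comes to 12.8 kcal/mol. For this level, set against B3LYP-D3(BJ)/def2-SVP, PBE0-D3(BJ)/def2-TZVP//B3LYP-D3(BJ)/def2-SVP moves the barrier, counted from the separated molecules, by 1.0 kcal/mol, which counts as about the same, both in electronic energy in the gas phase. Reactants and product are separated by a reaction energy of -8.2 kcal/mol in electronic energy between the separate, relaxed molecules of the two sides at PBE0-D3(BJ)/def2-TZVP//B3LYP-D3(BJ)/def2-SVP in the gas phase.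

The third functional is available with the triple-zeta basis set alone, and its single point has a barrier in electronic energy above the separated molecules at ωB97X-D/def2-TZVP//B3LYP-D3(BJ)/def2-SVP in the gas phase that comes to 20.4 kcal/mol. In this case, set against B3LYP-D3(BJ)/def2-SVP, ωB97X-D/def2-TZVP//B3LYP-D3(BJ)/def2-SVP raises the barrier, counted from the separated molecules, by 6.7 kcal/mol, both in electronic energy in the gas phase. The step closes at this level with a reaction energy of -3.5 kcal/mol in electronic energy between the separate, relaxed molecules of the two sides at ωB97X-D/def2-TZVP//B3LYP-D3(BJ)/def2-SVP in the gas phase.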